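The question is how high the barrier of the step `C[NH:2][C:1](=[O:8])[C:3](=O)C(=O)O>>[O+:8]#[C-:1].C[NH:2][C:3](=O)C(=O)O` comes out at each of four levels of theory. In the reactant, C1 is an amide carbonyl carbon: it carries O8, C3 and the nitrogen N2, which bears a methyl group and a hydrogen. C3 is a ketone carbon, and its other neighbour is the carboxylic acid group. On the product side, C1 and O8 stand alone as carbon monoxide, drawn with a triple bond, and N2 sits directly on C3. So N2-C3 forms, while C3-C1 and N2-C1 break: one bond forms and two break in this step. At the saddle point, three of the four labelled atoms form a ring, and a bond that changes lies outside it.

The saddle point and the minima on both sides were optimised at B3LYP-D3(BJ)/def2-SVP, and every other level is a single point on those geometries. How high does the saddle point stand, and what energy separates the two ends of the path? Barriers are counted from the minimum at the reactant end of the path; unless something else is named they are given in electronic energy, in the gas phase, at B3LYP-D3(BJ)/def2-SVP. For the geometry's own level, the calculation finds a barrier in electronic energy above the minimum at the reactant end of the path at B3LYP-D3(BJ)/def2-SVP in the gas phase that comes to 57.8 kcal/mol. Beside it stands a reaction energy of -0.6 kcal/mol in electronic energy between the minima at the two ends of the path at B3LYP-D3(BJ)/def2-SVP in the gas phase.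

The first single point keeps the basis set and leaves out the dispersion term. What does this level give? It yields a barrier in electronic energy above the minimum at the reactant end of the path at B3LYP/def2-SVP//B3LYP-D3(BJ)/def2-SVP in the gas phase that comes to 58.3 kcal/mol. For the two ends of the path it has a reaction energy of -0.8 kcal/mol in electronic energy between the minima at the two ends of the path at B3LYP/def2-SVP//B3LYP-D3(BJ)/def2-SVP in the gas phase. The term itself can be stated directly: at B3LYP-D3(BJ)/def2-SVP, in electronic energy, the D3(BJ) dispersion term moves the barrier, counted from the minimum at the reactant end of the path, by 0.6 kcal/mol, which counts as about the same.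

Two levels remain, and each has another functional and another basis set. The first of them yields a barrier in electronic energy above the minimum at the reactant end of the path at M06-2X/def2-TZVP//B3LYP-D3(BJ)/def2-SVP in the gas phase that comes to 56.4 kcal/mol. Its counterpart for the two ends is a reaction energy of -7.2 kcal/mol in electronic energy between the minima at the two ends of the path at M06-2X/def2-TZVP//B3LYP-D3(BJ)/def2-SVP in the gas phase. Set against the geometry's own level, going from B3LYP-D3(BJ)/def2-SVP to M06-2X/def2-TZVP//B3LYP-D3(BJ)/def2-SVP, in electronic energy in the gas phase, lowers the barrier, counted from the minimum at the reactant end of the path, by 1.4 kcal/mol.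

The last single point has a barrier in electronic energy above the minimum at the reactant end of the path at ωB97M-V/def2-TZVP//B3LYP-D3(BJ)/def2-SVP in the gas phase that comes to 56.6 kcal/mol. For the ends of the path it comes with a reaction energy of -7.5 kcal/mol in electronic energy between the minima at the two ends of the path at ωB97M-V/def2-TZVP//B3LYP-D3(BJ)/def2-SVP in the gas phase. Against the geometry's own level once more, going from B3LYP-D3(BJ)/def2-SVP to ωB97M-V/def2-TZVP//B3LYP-D3(BJ)/def2-SVP, in electronic energy in the gas phase, lowers the barrier, counted from the minimum at the reactant end of the path, by 1.2 kcal/mol.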